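Notes to self on this step. The forecaster had the structures, the list of bonds that change, the level and the medium, and it had no number of the calculation. The step as drawn: `C(/[C@H]([C@@]1([C@@H](O)[C@H]([C@@H]2C=C[C@H](C)[C@H]2C1=O)C)O)C)=C\C(C)([C:3]([O:9][CH2:6][CH:7]=[CH2:8])=[CH2:2])C>>[C@H]12[C@@H]([C@@H]([C@@]([C@H](C)/C=C/C([C:3](=[O:9])[CH2:2][CH2:8][CH:7]=[CH2:6])(C)C)(C([C@@H]1[C@H](C=C2)C)=O)O)O)C`. Read left to right, the step is the Claisen rearrangement of an allyl enol ether. C8-C2 forms and C6-O9 breaks. C3-C2 becomes single and O9-C3 rises to a double bond. C7-C6 becomes a double bond and C8-C7 becomes a single bond. In the product O9 is a ketone oxygen on C3, and C3 carries a quaternary carbon with two methyl groups and an alkenyl chain.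

The forecaster judged the polycyclic hydroxy ketone portion to be mainly a spectator. The forecaster argued that an alkyl group at C3 should help stabilise the developing carbonyl-like character. The forecaster also reasoned that this group should distort the vinyl ether in the reactant, and that some of the cost should be recovered as C3 takes on carbonyl geometry. Both effects should lower the barrier below that of the unsubstituted parent. The forecaster assumed that the unsubstituted termini C2, C6 and C8 would add no penalty to the new bond. The forecaster reasoned that oxygen should be a good leaving partner and that C6-O9 should stretch substantially at the transition state. The new C8-C2 bond was expected to stay long there. It expected the substituent on C3 to make the transition state slightly earlier in bond formation and slightly more dissociative than in the parent.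

Now the calculation. The origin of the energies and structures is OrbMol v2 (a neural network potential). Gas-phase electronic energy is meant, counted from the path's first minimum. For the height of the step, the calculation shows a 32.6 kcal/mol barrier. The blind forecast of 27.0 kcal/mol for the barrier ended up 5.6 kcal/mol too low. Over the whole step there is a reaction energy of -16.6 kcal/mol between the minima at either end. One starting conformer underlies the barrier.

On to the bonds. Wiberg bond orders were computed with GFN2-xTB. Around C3 the saddle point shows a bond order of 1.49 for C3-C2 at the transition state and a bond order of 1.35 for O9-C3. Around C7 it shows a bond order of 1.37 for C7-C6 and a bond order of 1.55 for C8-C7.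

The forming bond is C8-C2. The computed saddle point has a bond order of 0.34 for C8-C2 and C8-C2 measuring 2.22 Å in the transition state. The forecast of 2.35 Å for C8-C2 turned out 0.13 Å too long. The product has C8-C2 of length 1.54 Å at the end of the path.

The breaking bond comes next, and the reactant has C6-O9 at 1.42 Å at the path's reactant end. The saddle point has a bond order of 0.47 for C6-O9 at the saddle point and C6-O9 measuring 1.88 Å at the saddle. The guess of 1.95 Å for C6-O9 lay 0.07 Å too long. The potential was fitted to ωB97M-V with def2-TZVPD. The energy of the saddle point was lowered by three tenths of a kcal/mol, a shift fitted to DFT on related steps.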